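`O=c1o[cH:2][cH:6][cH:9][cH:3]1.CC(C)/[CH:5]=[CH:8]/[N+](=O)[O-]`

Bonds to make and break, as drawn: none breaks, C3-C5 forms and C2-C8 forms, in `O=c1o[cH:2][cH:6][cH:9][cH:3]1.CC(C)/[CH:5]=[CH:8]/[N+](=O)[O-]>>CC(C)[C@H:5]1[C@H:3]2C(=O)O[C@H:2]([CH:6]=[CH:9]2)[C@@H:8]1[N+](=O)[O-]`.

As drawn, from left to right, this step is a Diels-Alder reaction of a 2-pyrone with an alkene.

The pyrone is a six-membered ring built from the ring oxygen, the carbonyl carbon and the four carbons C2, C6, C9 and C3. Its reacting ends are C2 and C3. C2 stands on the ring oxygen and bears one hydrogen. C3 stands on the carbonyl carbon and also bears one hydrogen. As drawn with localised bonds, the ring has double bonds at C2-C6 and C3-C9, joined through the single bond C9-C6.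

The partner is a nitroalkene with its double bond at C5-C8, drawn trans. C5 bears an isopropyl group and one hydrogen; C8 bears a nitro group and one hydrogen. The new bond C3-C5 links the isopropyl-bearing carbon to the carbonyl side of the pyrone. The new bond C2-C8 links the nitro-bearing carbon to the oxygen side.

C5-C8 drops to a single bond. C6-C2 drops to a single bond. C3-C9 drops to a single bond. C9-C6 rises to a double bond.

The product is a bridged bicycle with a new six-membered carbocycle through C2, C6, C9, C3, C5 and C8, and the ring oxygen and carbonyl carbon span C2 and C3 as a two-atom lactone bridge. C2, C3, C5 and C8 are drawn as stereocentres, each bearing one hydrogen.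

B3LYP-D3(BJ)/def2-SVP, gas phase, for energies, geometries and harmonic frequencies alike; in this class two molecules meet at the saddle point, and both barriers count from the separated molecules.

The energy that vibrations keep at absolute zero, the zero-point energy, differs between starting point and saddle point: that difference is added to the electronic barrier.

In electronic energy the barrier is 11.6 kcal/mol, with zero-point energy 13.3 kcal/mol: this step's correction comes to +1.7 kcal/mol.

180 steps of the class are counted: their median correction is +1.5 kcal/mol, and four of five run from +1.3 kcal/mol to +1.7 kcal/mol; this step's correction lies at the upper end of that range.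

With only the electronic barrier of a further step in hand: add 1.5 kcal/mol, keep 0.2 kcal/mol as margin; at least four of five counted steps lay inside.

On this step the rule predicts 13.1 kcal/mol, the calculation finds 13.3 kcal/mol, 0.2 kcal/mol away, inside the margin.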